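My notes give several numbers for the barrier of one step, so which of them is the barrier?

Let us take one concrete step and go through it slowly. Here it is as drawn: `C[C:7]1=[CH:4][CH2:3][CH2:13][CH:6]=[C:10]1C=O.C[C:8]#[C:9]C>>C[c:7]1[cH:4][cH:3][cH:13][cH:6][c:10]1C=O.C/[CH:8]=[CH:9]\C`. Start on the left. C3 and C13 are ring carbons bonded to each other, and they carry the reacting hydrogens H3 and H13. C3 is joined to C4, which is double-bonded to C7, and C7 carries a methyl group. C13 is joined to C6, which is double-bonded to C10, and C10 carries the aldehyde group. In the partner, C8 and C9 are joined by the triple bond, and each carries a methyl group.

Two bonds to hydrogen break: H3-C3 and C13-H13. Two new bonds form: H3-C8 and H13-C9. C3-C13 gains double-bond character, and the C8-C9 triple bond drops to a double bond.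

The step drawn here, read from left to right, is a transfer of two hydrogens from a cyclohexadiene to an alkyne, drawn as one step.

Now your question becomes three smaller ones. How high is the saddle point? How far does that number move when other levels are applied to the same structures? How far does it move when a solvent model replaces the gas phase?

We need a convention to start from: the level is ωB97M-V/def2-TZVP//B3LYP-D3(BJ)/def2-SVP in the gas phase, the energies are given in electronic energy and a barrier is counted from the separated molecules, unless something else is named. This step then has a 37.9 kcal/mol barrier above the separated molecules, in electronic energy at ωB97M-V/def2-TZVP//B3LYP-D3(BJ)/def2-SVP in the gas phase.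

Keep the structures and look at the other levels side by side. One set of structures, the saddle point and the minima on both sides as optimised at B3LYP-D3(BJ)/def2-SVP, gives a barrier in electronic energy above the separated molecules in the gas phase of 27.0 kcal/mol at B3LYP-D3(BJ)/def2-SVP, 29.3 kcal/mol at B3LYP-D3(BJ)/6-31G(d), 36.3 kcal/mol at M06-2X/6-31G(d), 27.4 kcal/mol at PBE0-D3(BJ)/def2-TZVP and 37.9 kcal/mol at ωB97M-V/def2-TZVP.

Now compare each with the level at which the structures were optimised. Take the same functional with another basis set: in electronic energy in the gas phase, the change from B3LYP-D3(BJ)/def2-SVP to B3LYP-D3(BJ)/6-31G(d)//B3LYP-D3(BJ)/def2-SVP raises the barrier, counted from the separated molecules, by 2.3 kcal/mol. Next comes another functional: in electronic energy in the gas phase, the change from B3LYP-D3(BJ)/def2-SVP to M06-2X/6-31G(d)//B3LYP-D3(BJ)/def2-SVP raises the barrier, counted from the separated molecules, by 9.3 kcal/mol. The third comparison brings one more functional and basis set: in electronic energy in the gas phase, the change from B3LYP-D3(BJ)/def2-SVP to PBE0-D3(BJ)/def2-TZVP//B3LYP-D3(BJ)/def2-SVP moves the barrier, counted from the separated molecules, by 0.4 kcal/mol: the two values count as about the same.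

Solvent comes last, with two models for each of two solvents. Acetonitrile goes like this: at B3LYP-D3(BJ)/def2-SVP, in electronic energy, a conductor-like polarizable continuum model of acetonitrile in place of the gas phase moves the barrier, counted from the separated molecules, by 0.7 kcal/mol: the two values count as about the same. Its second model gives another value: at B3LYP-D3(BJ)/def2-SVP, in electronic energy, the SMD (solvation model based on density) continuum model of acetonitrile in place of the gas phase raises the barrier, counted from the separated molecules, by 1.7 kcal/mol. Toluene is next: at B3LYP-D3(BJ)/def2-SVP, in electronic energy, a conductor-like polarizable continuum model of toluene in place of the gas phase moves the barrier, counted from the separated molecules, by 0.4 kcal/mol: the two values count as about the same. Its second model completes the set: at B3LYP-D3(BJ)/def2-SVP, in electronic energy, the SMD (solvation model based on density) continuum model of toluene in place of the gas phase raises the barrier, counted from the separated molecules, by 1.4 kcal/mol.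

That leaves the other end of the path, where the two products on the right of the drawing lie.

The step has a -47.2 kcal/mol reaction energy between the minima at the two ends of the path, in electronic energy at B3LYP-D3(BJ)/def2-SVP in the gas phase.

The step also has a -43.5 kcal/mol reaction energy between the minima at the two ends of the path, in electronic energy at ωB97M-V/def2-TZVP//B3LYP-D3(BJ)/def2-SVP in the gas phase.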